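`C[C:2](c1ccccc1)=[CH2:6].FC(F)(F)[C:4](=[O:3])[O:9][OH:8]>>C[C@:2]1(c2ccccc2)[CH2:6][O:8]1.FC(F)(F)[C:4]([OH:3])=[O:9]`

`CC(C)[C:2](C)=[CH2:6].FC(F)(F)[C:4](=[O:3])[O:9][OH:8]>>CC(C)[C@:2]1(C)[CH2:6][O:8]1.FC(F)(F)[C:4]([OH:3])=[O:9]`

One class holds both reactions shown: taken from left to right as drawn, either one is an epoxidation of an alkene by a peracid (the Prilezhaev reaction).

Both reactions use the same peracid, the one with the trifluoromethyl group, and both give the same carboxylic acid, `O=C(O)C(F)(F)F`. As a synthetic chemist, I read the rest from the alkene. On the left-hand side of the phenyl member, the peracid stands beside `[CH2:6]=[C:2](C)c1ccccc1`, where C2 carries a methyl group and a phenyl group and C6 is the methylene end of the C2-C6 double bond. On the left-hand side of the isopropyl member, the peracid stands beside `[CH2:6]=[C:2](C)C(C)C`, with an isopropyl group on C2 in place of the phenyl group. The right-hand side of each reaction holds the acid and an epoxide, a three-membered ring with one oxygen: `C[C@]1(c2ccccc2)CO1` for the phenyl member, `CC(C)[C@]1(C)CO1` for the isopropyl member.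

The atom labels run alike in both reactions. The new bonds are C6-O8 and C2-O8, which close the ring, and H8-O3, which gives the acid its hydroxyl group. O8-H8 and O8-O9 are gone. C6-C2 drops to a single bond, C4-O3 drops to a single bond, and O9-C4 rises to a double bond. The one group changed is the phenyl or isopropyl group. On both sides of each reaction it sits directly on C2, an atom whose bonds change.

Only the level changes; the reaction energies stay electronic and in the gas phase; a difference of 1.0 kcal/mol or less is too close to call; above that, the lower reaction energy is the more negative or less positive one; structures are not part of the comparison: reactants and products are those optimised at B3LYP-D3(BJ)/def2-SVP for both levels; a reaction energy is, for both members, the difference between the separate, relaxed molecules of the two sides, left-hand side subtracted from right-hand side.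

At B3LYP/def2-SVP the reaction energy of the phenyl member is -52.1 kcal/mol and that of the isopropyl member -53.7 kcal/mol; the isopropyl member's reaction energy is the lower of the two, by 1.6 kcal/mol.

The phenyl member's reaction energy at B3LYP-D3(BJ)/def2-SVP amounts to -52.0 kcal/mol, the isopropyl member's to -53.8 kcal/mol; the isopropyl member's reaction energy is the lower of the two, by 1.8 kcal/mol.

The difference, the isopropyl member's reaction energy less the phenyl member's, is what a formal exchange would cost or give: the isopropyl member's reaction forwards together with the phenyl member's backwards.

The step from B3LYP/def2-SVP to B3LYP-D3(BJ)/def2-SVP changes the reaction energy of the phenyl member by +0.1 kcal/mol and that of the isopropyl member by -0.1 kcal/mol: the difference goes from -1.6 kcal/mol to -1.8 kcal/mol, a change of 0.2 kcal/mol.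

For 756 counted pairs from 492 reactions of the class, 0.1 kcal/mol is the median size of a difference's change, 0.1 kcal/mol that of a reaction energy's shift; in eight pairs out of ten the change is 0.2 kcal/mol or less; a lower member can be named at B3LYP/def2-SVP in 426 pairs: at B3LYP-D3(BJ)/def2-SVP the same member is lower in 410, the other in none, and the call is too close in 16; this pair is one of the pairs counted for the class.

If a pair is a new one of this class, no correction is applied: the difference at B3LYP/def2-SVP is taken over at B3LYP-D3(BJ)/def2-SVP, and eight times out of ten that misses by 0.2 kcal/mol or less; the ranking is kept in 410 of 426 ranked pairs; in this class one reaction energy alone shifts no more than a difference changes: 0.1 kcal/mol against 0.1 kcal/mol in the median; agreement between the two settings is counted; the accuracy of either level is a separate matter.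

For this pair the rule is off by 0.2 kcal/mol, a miss within the 0.2 kcal/mol that covers eight pairs in ten; the ranking is the same both times: the isopropyl member lies lower at B3LYP/def2-SVP and at B3LYP-D3(BJ)/def2-SVP.

How often such an estimate holds was counted on some computed cases of the class; for further cases it may hold less often.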